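I look at `C[CH:7]([CH3:1])[C@@H:6](C)[OH:4]` and at what comes out of it: `[CH2:1]=[CH:7]C`, `C[CH:6]=[O:4]` and `[H][H]`. The forecaster pictured a ring of reacting atoms running through H4, O4, C6, C7, C1 and H1. I take that as where the reasoning begins.

I read the drawing for myself. O4 carries H4. O4 sits on C6. C6 is bonded to C7, and C7 carries the methyl carbon C1 with H1 on it. Three bonds break: C1-H1, C7-C6 and O4-H4. One bond forms: H1-H4. C7-C1 rises to a double bond and C6-O4 rises to a double bond. That much is plain from the structures.

Now the forecast, item by item. The forecaster reasoned that a protic hydrogen must be joined to a hydrogen on an unactivated methyl group. It reasoned that C1-H1 would have to give up hydride-like character and that nothing would stabilise this. The methyl groups on C6 and C7 were expected to support the growing carbonyl and alkene and to help the barrier somewhat. The forecaster judged the barrier by what it thought usual for eliminations of dihydrogen from saturated frameworks.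

Next the geometry. The forecaster expected C7-C6 to be strongly stretched. It reasoned that this cleavage would push electron density toward C1 and would make H1 hydridic. It thought that C6 would take on oxocarbenium-like character and that H4 would become more acidic. The forecaster expected O4-H4 to be elongated but not wholly broken.

Then the look of the saddle point. The forecaster reasoned that a heavy-atom bond so stretched should place the transition state close to the products.

That is the forecast. I move to the calculation.

The data set of Grambow, Pattanaik and Green reports no path followed down from this saddle point; it checked that the motion of the imaginary mode fits the bonds that change. The saddle point and the energies at ωB97X-D3/def2-TZVP are the set's: electronic energies in the gas phase, each side as the set optimised it, the molecules of a side together as one complex. Ours, at B3LYP-D3(BJ)/def2-SVP on the set's geometries, are the bond orders (Wiberg, IAO basis), the IAO charges and any energy named at that level.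

I take the carbon-carbon bond as my opening check. The optimised structures have C7-C6 at 1.53 Å in the reactant and C7-C6 at 2.17 Å at the transition state. On that distance, the forecast of 2.10 Å for C7-C6 is 0.07 Å shorter than the calculated value and counts as a hit.

The hydroxyl bond comes next. I find O4-H4 at 0.96 Å in the reactant and O4-H4 at 1.39 Å at the transition state. The forecast of 1.25 Å for O4-H4 is 0.14 Å shorter than the calculated value and counts as a hit.

I want the two remaining hydrogen contacts as well. The saddle point shows C1-H1 at 1.59 Å and H1-H4 at 0.86 Å. The mode there has a single imaginary frequency of 1315i cm-1.

How far has each bond come? In bond order, C7-C6 has made 62% of its change in bond order at the transition state, and O4-H4 has made 66% of its change in bond order. For the methyl hydrogen, C1-H1 has made 68% of its change in bond order, and H1-H4 has made 57% of its change in bond order. Over the whole set, on average the four forming and breaking bonds stand at 63% of their change in bond order. As to where the saddle point lies between the two sides, the blind forecast that the transition state would be late holds: the transition state is late.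

Now the energies. The calculation gives a 47.2 kcal/mol reaction energy. The way back has a reverse barrier of 44.2 kcal/mol above the products' complex. In the forward direction I note a 91.4 kcal/mol barrier above the reactant. For this height, the blind forecast of 96.0 kcal/mol for the barrier lies 4.6 kcal/mol over the calculated value.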